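`N[C:4](=[O:3])[C:2]#[CH:9]`

How does O3 get from C4 over to C9 in this molecule, and how high is the climb?

Start with the bonds, as the reaction is drawn: `N[C:4](=[O:3])[C:2]#[CH:9]>>N[C:4]#[C:2][CH:9]=[O:3]`. O3-C9 forms and C4-O3 breaks. One bond is made and one is broken, and O3 is the atom they share.

Now read the rest of the drawing. The carbon chain stays whole: C4, C2 and C9 stand in a row on both sides of the arrow. The nitrogen stays on C4, and the hydrogen stays on C9. What changes along the chain is the place of the triple bond. In the reactant it joins C2 and C9; in the product it joins C4 and C2. So C2-C9 drops to a single bond, and C4-C2, single in the reactant, is drawn as a triple bond in the product. C4 begins with a double bond to O3, and C9 ends with one.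

O3 is linked to C9 through C4 and C2 in the reactant. At the transition state the reacting atoms form a ring of four atoms: O3, C4, C2 and C9.

That leaves four questions open. Where on the path does the transition state lie? How high is it? Is there a minimum between the two stretches of bond change, or a single passage? And do O3-C9 and C4-O3 change together or one after the other?

For what comes next, barriers are counted from the minimum at the reactant end of the path; unless something else is named they are given in electronic energy, in the gas phase, at B3LYP-D3(BJ)/def2-SVP. Also, bond orders are Wiberg bond orders in the IAO basis.

Begin on the reactant side of the path. The two distances to watch are those from O3 to its old partner C4 and to its new partner C9. At 1% of the stretch of the path in which the bonds change the electronic energy at B3LYP-D3(BJ)/def2-SVP in the gas phase is 56.9 kcal/mol above the minimum at the reactant end of the path, with O3-C9 at 2.14 Å (bond order 0.13), C4-O3 at 1.25 Å (1.57).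

Now move on to the top of the climb. Where does it stand? The transition state lies at 75% of the stretch of the path in which the bonds change, and judged by how far the bond changes have come, the transition state is late. Look again at the same two bonds around O3 in that structure. At 75% of the stretch of the path in which the bonds change the electronic energy at B3LYP-D3(BJ)/def2-SVP in the gas phase is 83.2 kcal/mol above the minimum at the reactant end of the path, with O3-C9 at 1.33 Å (bond order 1.23), C4-O3 at 1.71 Å (0.60).

The point at 75% of that stretch is not the path's end: its energy stands 70.0 kcal/mol above the minimum at the product end of the path. The calculation gives a reaction energy in electronic energy between the minima at the two ends of the path at B3LYP-D3(BJ)/def2-SVP in the gas phase that comes to 13.2 kcal/mol.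

How high is the transition state? The climb comes out as a barrier of 83.2 kcal/mol in electronic energy above the minimum at the reactant end of the path at B3LYP-D3(BJ)/def2-SVP in the gas phase. Beside it stands a barrier of 79.8 kcal/mol in electronic energy above the minimum at the reactant end of the path at ωB97M-V/def2-TZVP//B3LYP-D3(BJ)/def2-SVP in the gas phase.

Is there a minimum on the way through? The path runs in two stages through a single transition state, with no minimum between them.

And how do the two bonds around O3 run along the stretch? O3-C9 is half changed at 60% of the stretch of the path in which the bonds change. C4-O3 is half changed at 58% of that stretch.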